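`O=[S:1]1(=O)[CH2:2][CH:8]=[CH:10][CH:4]=[C:7](C(F)F)[CH2:6]1`

Take the bonds C2-S1 and C6-S1, and read the reaction they belong to: `O=[S:1]1(=O)[CH2:2][CH:8]=[CH:10][CH:4]=[C:7](C(F)F)[CH2:6]1>>O=[S:1]=O.FC(F)[C:7](/[CH:4]=[CH:10]\[CH:8]=[CH2:2])=[CH2:6]`. As drawn, from left to right, this step is a cheletropic loss of sulfur dioxide from a 2,7-dihydrothiepine 1,1-dioxide to a hexa-1,3,5-triene whose middle double bond is cis along the chain. What do you have on the left? You have one molecule, a seven-membered ring of S1 and six carbons, and you can walk round it: S1, C2, C8, C10, C4, C7, C6, and back to S1. S1 carries two oxygens, each drawn with a double bond. What do you have on the right? You have two molecules: sulfur dioxide, which is S1 with its two oxygens, and an open chain of the same six carbons, with C2 and C6 as its ends. Which bonds are gone? C2-S1 and C6-S1 break. Which bonds are new? Look for a pair of atoms joined on the right and apart on the left, and you will find none. The carbon chain changes in its bond types: C8-C10 drops to a single bond, and C4-C7 drops to a single bond. C2-C8, C10-C4 and C7-C6 each rise to a double bond. What sits at the reacting atoms? C2 and C6 each carry two hydrogens, C8, C10 and C4 carry one hydrogen each, and C7 carries the difluoromethyl group. The geometries come from B3LYP-D3(BJ)/def2-SVP and stay the same at both levels; the energies are electronic, in the gas phase; each reaction energy is taken between the separate, relaxed molecules of the two sides. From B3LYP-D3(BJ)/def2-SVP to ωB97M-V/def2-TZVP this step's reaction energy goes from 15.2 kcal/mol to 23.6 kcal/mol; that is a shift of +8.4 kcal/mol. Over 137 counted steps of this class, shifts run from +5.3 kcal/mol to +8.6 kcal/mol in eight cases of ten, with a median of +7.2 kcal/mol; this step, one of those counted, lies inside that span. As to a further step of the class, the reaction energy at ωB97M-V/def2-TZVP is estimated as the one at B3LYP-D3(BJ)/def2-SVP plus 7.2 kcal/mol, give or take 1.9 kcal/mol, that span's farthest reach from its median; such a margin covers the move from one level to the other and says nothing of the error left at the second. Applied to this step, the rule turns 15.2 kcal/mol into 22.4 kcal/mol (plus 7.2 kcal/mol); the value computed at ωB97M-V/def2-TZVP is 23.6 kcal/mol, a gap of 1.2 kcal/mol, inside the margin.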